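Let us start from what is on the board: `C1COC([C:2](/[CH:11]=[CH:6]\[CH:9]=[CH2:3])=[CH:5]/[CH:1]=[CH2:7])O1>>C1COC([C:2]2=[CH:11]/[CH:6]=[CH:9]\[CH2:3][CH2:7]/[CH:1]=[CH:5]\2)O1`. One bond forms, C3-C7, and it joins the two methylene ends of the chain; no bond breaks outright. The double bonds have to shift along the carbon backbone. C3-C9, C6-C11, C2-C5 and C1-C7 each drop to a single bond. C9-C6, C11-C2 and C5-C1 each rise to a double bond. The product carries a ring of eight carbons, with C2 still bearing the five-membered ring and its two oxygens.

As drawn, from left to right, this step is an 8 pi electrocyclic ring closure of an octatetraene. The barrier is counted from the lowest conformer of the tetraene; the reactant end of the computed path is a coiled form of the chain that lies above that conformer, so a height counted from that end is smaller and is not the barrier of the reaction.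

We have the saddle point and the minima on both sides optimised at B3LYP-D3(BJ)/def2-SVP, and every other level on our list is a single point on those geometries. Two things stay open. How high is the barrier at each of these levels? And where does each level put the product relative to the tetraene?

We need a convention on the board before any energy goes up. Unless something else is named, barriers are counted from the reactant at its lowest located minimum and given in electronic energy, in the gas phase, at B3LYP-D3(BJ)/def2-SVP. Now we go through the other levels one at a time, with the geometries left as they are, and we write down the shifts before the heights.

Staying with the same functional and swapping the basis set, in electronic energy in the gas phase, the change from B3LYP-D3(BJ)/def2-SVP to B3LYP-D3(BJ)/6-31G(d)//B3LYP-D3(BJ)/def2-SVP moves the barrier, counted from the reactant at its lowest located minimum, by 0.1 kcal/mol: the two values count as about the same. With a second basis set on that functional, in electronic energy in the gas phase, the change from B3LYP-D3(BJ)/def2-SVP to B3LYP-D3(BJ)/def2-TZVP//B3LYP-D3(BJ)/def2-SVP raises the barrier, counted from the reactant at its lowest located minimum, by 1.7 kcal/mol.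

We turn to the other functional, with three basis sets to take one by one. Starting there, in electronic energy in the gas phase, the change from B3LYP-D3(BJ)/def2-SVP to M06-2X/6-311+G(d,p)//B3LYP-D3(BJ)/def2-SVP raises the barrier, counted from the reactant at its lowest located minimum, by 4.2 kcal/mol. Next on the board, in electronic energy in the gas phase, the change from B3LYP-D3(BJ)/def2-SVP to M06-2X/6-31G(d)//B3LYP-D3(BJ)/def2-SVP raises the barrier, counted from the reactant at its lowest located minimum, by 3.0 kcal/mol. And for the last of the three, in electronic energy in the gas phase, the change from B3LYP-D3(BJ)/def2-SVP to M06-2X/def2-TZVP//B3LYP-D3(BJ)/def2-SVP raises the barrier, counted from the reactant at its lowest located minimum, by 4.8 kcal/mol.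

Now we write the heights themselves beside those shifts, level by level. With the saddle point and the minima on both sides kept as optimised at B3LYP-D3(BJ)/def2-SVP, the barrier in electronic energy above the reactant at its lowest located minimum in the gas phase comes to 11.9 kcal/mol at B3LYP-D3(BJ)/def2-SVP, 11.8 kcal/mol at B3LYP-D3(BJ)/6-31G(d), 13.6 kcal/mol at B3LYP-D3(BJ)/def2-TZVP, 16.1 kcal/mol at M06-2X/6-311+G(d,p), 14.9 kcal/mol at M06-2X/6-31G(d) and 16.7 kcal/mol at M06-2X/def2-TZVP.

That leaves the second question, the energy of the closed ring against the open chain. At the geometry's own level we write down a reaction energy that comes to -14.4 kcal/mol between the reactant and the product, each at its lowest located minimum, in electronic energy at B3LYP-D3(BJ)/def2-SVP in the gas phase. Beside it go a reaction energy that comes to -14.0 kcal/mol between the reactant and the product, each at its lowest located minimum, in electronic energy at B3LYP-D3(BJ)/6-31G(d)//B3LYP-D3(BJ)/def2-SVP in the gas phase and a reaction energy that comes to -10.7 kcal/mol between the reactant and the product, each at its lowest located minimum, in electronic energy at B3LYP-D3(BJ)/def2-TZVP//B3LYP-D3(BJ)/def2-SVP in the gas phase. The remaining three levels give a reaction energy that comes to -14.7 kcal/mol between the reactant and the product, each at its lowest located minimum, in electronic energy at M06-2X/6-311+G(d,p)//B3LYP-D3(BJ)/def2-SVP in the gas phase, a reaction energy that comes to -17.3 kcal/mol between the reactant and the product, each at its lowest located minimum, in electronic energy at M06-2X/6-31G(d)//B3LYP-D3(BJ)/def2-SVP in the gas phase and a reaction energy that comes to -14.2 kcal/mol between the reactant and the product, each at its lowest located minimum, in electronic energy at M06-2X/def2-TZVP//B3LYP-D3(BJ)/def2-SVP in the gas phase.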